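`C[N:7]=[CH2:9].C[C:5](=O)[NH2:8]`

Let us draw the ring in which the bonds change: C9, N7, N8 and C5, four atoms at the saddle point. On one side we have the imine `C[N:7]=[CH2:9]`, on the other the amide `C[C:5](=O)[NH2:8]`. In the imine, N7 carries a methyl group and is doubly bonded to the methylene carbon C9. In the amide, the carbonyl carbon C5 holds the amino nitrogen N8.

Now we read the product, `C[N:7]([CH2:9][C:5](C)=O)[NH2:8]`. C9-C5 forms, and so the acetyl group ends up on the methylene carbon. N7-N8 forms, and the amino group now sits on the imine nitrogen. C5-N8 breaks, which takes the amide apart. C9-N7 drops to a single bond. In effect the amide bond opens and its two ends add across the imine double bond, all in the same step.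

The geometries we are looking at were optimised at B3LYP-D3(BJ)/def2-SVP; the other levels are single points on those geometries. What does a change of level do to the barrier of this one step, and how high does the barrier stand at each?

We need a convention before any energy goes on the board: barriers are counted from the separated molecules; unless something else is named they are given in electronic energy, in the gas phase, at B3LYP-D3(BJ)/def2-SVP.

We take the shifts before the barriers. For the level that keeps the basis set, the calculation finds that in electronic energy in the gas phase, the change from B3LYP-D3(BJ)/def2-SVP to B3LYP/def2-SVP//B3LYP-D3(BJ)/def2-SVP raises the barrier, counted from the separated molecules, by 5.4 kcal/mol. For the remaining level, in electronic energy in the gas phase, the change from B3LYP-D3(BJ)/def2-SVP to ωB97M-V/def2-TZVP//B3LYP-D3(BJ)/def2-SVP raises the barrier, counted from the separated molecules, by 6.1 kcal/mol.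

Then the barriers themselves, written side by side: with the saddle point and the minima on both sides kept as optimised at B3LYP-D3(BJ)/def2-SVP, the barrier in electronic energy above the separated molecules in the gas phase comes to 74.3 kcal/mol at B3LYP-D3(BJ)/def2-SVP, 79.7 kcal/mol at B3LYP/def2-SVP and 80.4 kcal/mol at ωB97M-V/def2-TZVP.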